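Look at what sits on the reacting atoms in the reaction as drawn, `C/[CH:5]=[NH+:1]/[CH2-:3].O[CH3:7]>>C[CH2:5][NH:1][CH2:3][CH2:7]O`: a methyl group on C5 and a hydroxyl group on C7. This step is classed by the bonds that change in it: a carbon-carbon bond forms, a carbon-hydrogen bond forms, a carbon-hydrogen bond breaks and a carbon-nitrogen double bond becomes a single bond; the other members are steps that start from two molecules, taken from a public data set and computed anew, that share this pattern. In the steps of one class the same bonds change and the same ones share an atom; the members have at most 10 non-hydrogen atoms.

What are the two molecules? The charged one is a short chain: C5 is joined to N1 by a double bond, and N1 is joined to C3 by a single bond. It carries two formal charges, a positive one on N1 and a negative one on C3, and is neutral overall. C5 and N1 bear one hydrogen each, and C3 bears two. The other molecule is methanol: C7 bears the hydroxyl group and three hydrogens, and H7 is one of those three.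

Which bonds change? C7-C3 forms, joining the negatively charged carbon of the chain to the carbon of methanol. What becomes of H7? C7-H7 breaks and C5-H7 forms in the same step, and C5-N1 drops to a single bond. At the saddle point, the reacting atoms C3, C7, H7, C5 and N1 form a ring of five atoms.

And the product? No formal charge remains on it. N1 is a neutral nitrogen with one hydrogen, C5 now bears two hydrogens beside its methyl group, and C3 and C7 now bear two hydrogens each.

The two barriers are taken from the separated molecules; one level serves throughout, B3LYP-D3(BJ)/def2-SVP, for geometries and harmonic frequencies too; free energies are for ideal gases at 1 atm each, 298.15 K; in this class two molecules meet at the saddle point. To reach a free energy of activation the electronic barrier is corrected for zero-point energy, for thermal enthalpy and, through minus the temperature times its change, for entropy. The electronic barrier of this step, 28.3 kcal/mol, becomes 39.7 kcal/mol in free energy: the correction amounts to +11.4 kcal/mol. The entropy term alone comes to +12.8 kcal/mol: at the saddle point two molecules move as one unit, and free motion has turned into vibration. Four in five of 64 counted steps of the class show a correction from +8.0 kcal/mol to +11.4 kcal/mol, median +9.7 kcal/mol; this step's correction lies at the upper end of that range. To estimate a further step of this class, add 9.7 kcal/mol to its electronic barrier and expect to be within 1.7 kcal/mol, as for at least four in five counted steps. The rule's answer for this step is 38.0 kcal/mol, the calculated barrier 39.7 kcal/mol; they part by 1.7 kcal/mol: inside the margin.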